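Which bonds have to be made and broken in `CCC[C:3]1([C:5](=O)[N:7]=[N+:2]=[N-:8])CC1>>CCC[C:3]1([N:7]=[C:5]=O)CC1.[N:2]#[N:8]`? C3-N7 is new on the product side; C3-C5 and N7-N2 are gone.

The step drawn here, read from left to right, is a Curtius rearrangement.

What is the molecule on the left? It is an acyl azide built on a cyclopropane ring. One ring carbon, C3, carries a propyl chain and the carbonyl carbon C5, which makes four carbons bonded to C3. C5 bears a doubly bonded oxygen and N7. N7 opens a chain of three nitrogens, N7, N2 and N8, with a formal positive charge on N2 and a formal negative charge on N8.

What stands on the right? There are two molecules. One is an isocyanate, `CCC[C:3]1([N:7]=[C:5]=O)CC1`, in which C3 is bonded to three carbons and N7, and the chain runs on from N7 to C5 and its oxygen. The other is dinitrogen, `[N:2]#[N:8]`, made of N2 and N8.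

Which other bonds differ between the two sides as drawn? C5-N7 rises to a double bond. N2-N8, drawn double in the azide, is triple in dinitrogen. Neither product carries a formal charge.

By reaction energy is meant the difference between the separate, relaxed molecules of the two sides; all energies are electronic energies in the gas phase; one set of geometries, optimised at B3LYP-D3(BJ)/def2-SVP, serves both levels. At B3LYP/def2-SVP this step's reaction energy is -44.0 kcal/mol; at B3LYP-D3(BJ)/def2-SVP it is -41.7 kcal/mol, a shift of +2.3 kcal/mol. Within the class, over 224 counted steps, shifts run from +2.4 kcal/mol to +3.8 kcal/mol in eight cases of ten, with a median of +3.2 kcal/mol; among those counted, this step lies under that span. As to a further step of the class, the reaction energy at B3LYP-D3(BJ)/def2-SVP is estimated as the one at B3LYP/def2-SVP plus 3.2 kcal/mol, with a margin of 0.8 kcal/mol (how far that span reaches from its median); such a margin covers the move from one level to the other and says nothing of the error left at the second. On this step: -44.0 kcal/mol plus 3.2 kcal/mol gives -40.8 kcal/mol; the value computed at B3LYP-D3(BJ)/def2-SVP is -41.7 kcal/mol; the difference, 0.9 kcal/mol, is outside the margin. With the geometries unchanged, a better level, ωB97M-V/def2-TZVP, gives this step a reaction energy of -50.4 kcal/mol.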